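I start with what is drawn. One partner is `O=C1CC[N+:9](=[CH2:7])[N-:4]1`, a five-membered ring with a carbonyl group in it. N4 carries the formal minus and sits directly on the carbonyl carbon. N9 carries the formal plus and holds the methylene carbon C7 by a double bond outside the ring. N4 and N9 are bonded to each other. C7 carries only hydrogens. The other partner is `CO[C:5]#[C:8]C`. C5 bears the methoxy group. C8 bears the methyl group. The triple bond joins C5 and C8.

Now the fork. The ring partner reacts at C7 and N4, and the alkyne can join these two ends in two ways. On the methoxy-bearing carbon at carbon path, C7-C5 forms and N4-C8 forms: `O=C1CC[N+:9](=[CH2:7])[N-:4]1.CO[C:5]#[C:8]C>>CO[C:5]1=[C:8](C)[N:4]2C(=O)CC[N:9]2[CH2:7]1`. On the methoxy-bearing carbon at nitrogen path, C7-C8 forms and N4-C5 forms: `O=C1CC[N+:9](=[CH2:7])[N-:4]1.CO[C:5]#[C:8]C>>CO[C:5]1=[C:8](C)[CH2:7][N:9]2CCC(=O)[N:4]21`. Two bonds form on each path. C7-N9 drops to a single bond on both. C5-C8 ends as a double bond in both products. The products differ at C5. On the carbon path C5 holds oxygen and C7. On the nitrogen path C5 holds oxygen and N4.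

Now what one would expect from these structures. The forecaster reasoned that C7 would be the electrophilic end of the ring partner. It reasoned that N4 would be the nucleophilic end. The forecaster thought that the methoxy group would make C5 the positive end of the alkyne. Density would be pushed onto the remote carbon C8. The matched pairing would then be C8 with C7 and N4 with C5. The pairing of C8 with N4 and C5 with C7 should be a mismatch. The forecaster expected that the methoxy-bearing carbon at nitrogen path would have the lower barrier. The forecaster guessed a size for that gap as well.

Here the level is ωB97M-V/def2-TZVP//B3LYP-D3(BJ)/def2-SVP in the gas phase, energies are told in electronic energy and a barrier is measured from the separated molecules, save where something else is named. The blind forecast that the methoxy-bearing carbon at nitrogen path would have the lower barrier holds: the barrier in electronic energy above the separated molecules at ωB97M-V/def2-TZVP//B3LYP-D3(BJ)/def2-SVP in the gas phase on the methoxy-bearing carbon at nitrogen path, 8.1 kcal/mol, is lower than that on the methoxy-bearing carbon at carbon path, 9.3 kcal/mol. As for the size of the gap, the blind forecast of 5.0 kcal/mol for the gap by which the methoxy-bearing carbon at nitrogen path would lie below the other, both barriers taken in electronic energy above the separated molecules at ωB97M-V/def2-TZVP//B3LYP-D3(BJ)/def2-SVP in the gas phase, came out 3.8 kcal/mol too large.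

With both barriers down, I fix the gap: the barrier in electronic energy above the separated molecules at ωB97M-V/def2-TZVP//B3LYP-D3(BJ)/def2-SVP in the gas phase of the methoxy-bearing carbon at nitrogen path lies 1.2 kcal/mol below that of the methoxy-bearing carbon at carbon path. The methoxy-bearing carbon at nitrogen path is favoured over the methoxy-bearing carbon at carbon path, of the paths computed.

Now I walk each path to its saddle point. By bond order is meant the Wiberg bond order in the IAO basis, by charge the IAO charge, at B3LYP-D3(BJ)/def2-SVP. The transition state is early in both paths. I take the two new bonds one path at a time. C7-C5 has made 34% of its change in bond order at the transition state of the methoxy-bearing carbon at carbon path. N4-C8 has made 18% of its change in bond order. I ask the same thing of the other path. C7-C8 has made 34% of its change in bond order at the transition state of the methoxy-bearing carbon at nitrogen path. N4-C5 has made 16% of its change in bond order.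

I check the level of the geometry too. There, the barrier in electronic energy above the separated molecules at B3LYP-D3(BJ)/def2-SVP in the gas phase on the methoxy-bearing carbon at carbon path, 4.7 kcal/mol, is higher than that on the methoxy-bearing carbon at nitrogen path, 2.5 kcal/mol.

Now the product ends of the two paths. In the calculation, the reaction energy in electronic energy between the separate, relaxed molecules of the two sides at ωB97M-V/def2-TZVP//B3LYP-D3(BJ)/def2-SVP in the gas phase on the methoxy-bearing carbon at carbon path, -64.7 kcal/mol, is higher than that on the methoxy-bearing carbon at nitrogen path, -66.2 kcal/mol.

Back to the saddle points, atom by atom. The carbon path shows -0.16 e on C7 at the transition state of the methoxy-bearing carbon at carbon path, 0.07 e on C5 and -0.09 e on C8. The nitrogen path shows -0.14 e on C7 at the transition state of the methoxy-bearing carbon at nitrogen path, -0.17 e on C8 and 0.18 e on C5. One atom is left, the ring nitrogen that takes a new bond on both paths. I set its two values side by side: the charge on N4 at the transition state of the methoxy-bearing carbon at carbon path, -0.31 e, is more positive than that at the transition state of the methoxy-bearing carbon at nitrogen path, -0.35 e.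

Does the charge on N4 at the transition state go along with the barrier in this pair?

In this pair the lower barrier in electronic energy above the separated molecules at ωB97M-V/def2-TZVP//B3LYP-D3(BJ)/def2-SVP in the gas phase goes with the more negative charge on N4 at the transition state.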